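Note to self, bonds in play in `C[C@H:3]1[CH:7]=[C:4](CC#N)[CH2:9][S:1]1(=O)=O>>C/[CH:3]=[CH:7]/[C:4](CC#N)=[CH2:9].O=[S:1]=O`: C3-S1 and C9-S1. As drawn, from left to right, this step is a cheletropic loss of sulfur dioxide from a 3-sulfolene to a diene. Both of those sulfur bonds break, and no bond forms between atoms that were apart. The reactant is a five-membered ring of S1, C3, C7, C4 and C9, with its one carbon-carbon double bond at C7-C4. S1 carries two oxo oxygens and leaves with both of them as a separate molecule. C3 is a stereocentre bearing a methyl group and one hydrogen. C9 is a methylene carbon with two hydrogens, and it ends as the terminal methylene of the diene. C4 carries a cyanomethyl group, and C7 carries one hydrogen. C3-C7 rises to a double bond. C4-C9 rises to a double bond. C7-C4 drops to a single bond. The stereocentre at C3 is gone in the diene, where the methyl group and C4 are drawn trans across C3-C7. A solvent model enters by single points alone, on the geometries optimised in the gas phase; all barriers rest on electronic energies from B3LYP-D3(BJ)/def2-SVP; every barrier is taken from the reactant at its lowest located minimum. This step's barrier is 19.3 kcal/mol in the gas phase and 19.9 kcal/mol in a conductor-like polarizable continuum model of toluene: a change of +0.6 kcal/mol. With 494 steps of this class counted, the median shift of the barrier is +0.7 kcal/mol; eight of ten lie between +0.1 kcal/mol and +1.2 kcal/mol; this step is one of the counted; it lies within that span. As for a further step of this class, to get the barrier in the conductor-like model of toluene, add 0.7 kcal/mol to the one in the gas phase, plus or minus 0.6 kcal/mol, the span's greatest distance from the median; no error of a continuum model is in that margin, only the spread of the shift; at 0.6 kcal/mol the margin is over half of the median's 0.7 kcal/mol: the rule says which way the barrier shifts rather than how far. This step's barrier by the rule is 19.3 kcal/mol plus 0.7 kcal/mol, which is 20.0 kcal/mol; the barrier computed in the conductor-like model of toluene is 19.9 kcal/mol, and that leaves 0.1 kcal/mol, inside the margin; with nothing added the gap would be 0.6 kcal/mol. B3LYP-D3(BJ)/def2-SVP puts this step's gas-phase barrier too low: on the same geometries ωB97M-V/def2-TZVP gives 32.7 kcal/mol.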